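Start with the ring in which the bonds change: at the transition state the reacting atoms form a ring of five atoms. Which atoms are they? You can read them off the labelled reaction, `C[Se@:8](=[O:2])[CH2:4][CH2:9]C#N>>C[Se:8][OH:2].N#C[CH:9]=[CH2:4]`. The step drawn here, read from left to right, is a selenoxide syn elimination. On the reactant side you have one molecule, `C[Se@:8](=[O:2])[CH2:4][CH2:9]C#N`, and on the product side two. What are those two? One is `C[Se:8][OH:2]`, with a hydroxyl group on Se8, and the other is `[CH2:4]=[CH:9]C#N`, an alkene. Which bond is new on the product side? H9-O2 forms, joining the hydrogen H9 to the oxygen O2. And which bonds are gone? H9-C9 breaks, and C4-Se8 breaks, which parts the selenium from the carbon chain. As drawn, Se8-O2 drops to a single bond and C9-C4 rises to a double bond. What sits at the reacting atoms? The cyano group sits on C9, a methyl group sits on Se8, and C4 is the methylene end of the alkene. Geometries, harmonic frequencies and energies are all computed at B3LYP-D3(BJ)/def2-SVP in the gas phase; in this class one molecule becomes two; the two reaction energies told here are taken between the separate, relaxed molecules of the two sides, as the product side's energy less the reactant side's; 298.15 K, every species an ideal gas at 1 atm. The correction of this step is -14.3 kcal/mol: its reaction energy is 2.5 kcal/mol in electronic energy and -11.8 kcal/mol in free energy. The entropy term alone comes to -12.7 kcal/mol: two molecules move and turn freely where one did, and what was vibration is now free motion; beside the entropy term stands -1.6 kcal/mol of zero-point energy and thermal enthalpy. Taking every class together, over 8,144 computed steps in which one molecule becomes two, none larger than 24 non-hydrogen atoms, -15.1 kcal/mol is the median correction, and from -17.1 kcal/mol to -13.3 kcal/mol lie four in five; for a similar step of a class not counted here: take 15.1 kcal/mol off its electronic reaction energy; margin 2.0 kcal/mol. That margin comes from the steps counted, most of which lose a small molecule, and does not hold for every class: many steps that split a molecule take off about 18 kcal/mol. Among 106 counted steps of this class the median correction is -15.1 kcal/mol; -16.4 kcal/mol to -14.1 kcal/mol holds four in five; the step told here stands inside that range. On a further step of the class the estimate of the reaction energy in free energy is its electronic reaction energy less 15.1 kcal/mol, give or take 1.3 kcal/mol, as far as that range reaches from the median; such a margin covers the correction alone and says nothing of how accurate either reaction energy is. On this step, by the count of molecules alone, 2.5 kcal/mol less 15.1 kcal/mol gives -12.6 kcal/mol, 0.8 kcal/mol from the computed -11.8 kcal/mol: inside the count's margin of 2.0 kcal/mol. The class's rule, worked likewise: 2.5 kcal/mol less 15.1 kcal/mol gives -12.6 kcal/mol, 0.8 kcal/mol from the computed -11.8 kcal/mol, inside the class's margin of 1.3 kcal/mol; of the two rules neither lands nearer.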